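`O=CC[C@:9]1([Cl:8])[N:7]=[N:4]1>>O=CC[C:9][Cl:8].[N:7]#[N:4]`

`FC(F)(F)OC[C@@:9]1([Cl:8])[N:7]=[N:4]1>>FC(F)(F)OC[C:9][Cl:8].[N:7]#[N:4]`

The two reactions drawn here belong to one class: read from left to right, each is a loss of dinitrogen from a diazirine to a carbene.

Both reactions share the same core. Each reactant is a diazirine: a three-membered ring of one carbon and two nitrogens, with a double bond between the nitrogens. The ring carbon also carries a chlorine and a methylene carbon. In the labels, the ring carbon is C9, its chlorine is Cl8, and the ring nitrogens are N7 and N4. In each reaction, C9-N7 and C9-N4 break. N7-N4, drawn double in the ring, is drawn triple in the product. Cl8 and the methylene carbon stay on C9.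

One group differs between the two reactions, and it sits on that methylene carbon. The formyl member has a formyl group there, and the trifluoromethoxy member has a trifluoromethoxy group, attached through its oxygen. The methylene carbon stands between that group and C9, the atom that loses two bonds. Each reaction gives two products: dinitrogen, made up of N7 and N4, and a carbene in which C9 has two bonds, one to Cl8 and one to the methylene carbon. The formyl group and the trifluoromethoxy group each stay intact on the carbene's chain.

The geometries come from B3LYP-D3(BJ)/def2-SVP for both levels; the zero of both barriers is the reactant at its lowest located minimum; electronic energy and the gas phase apply to every barrier here; no lower barrier is named where the two lie within 1.0 kcal/mol.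

The formyl member comes to a barrier of 32.9 kcal/mol at B3LYP-D3(BJ)/def2-SVP, the trifluoromethoxy member to one of 31.8 kcal/mol, a gap of 1.1 kcal/mol with the trifluoromethoxy member as the lower.

At ωB97M-V/def2-TZVP one finds a barrier of 34.0 kcal/mol for the formyl member and of 31.4 kcal/mol for the trifluoromethoxy member; the gap is 2.6 kcal/mol, and the lower barrier is the trifluoromethoxy member's.

From B3LYP-D3(BJ)/def2-SVP to ωB97M-V/def2-TZVP the formyl member's barrier moves by +1.1 kcal/mol and the trifluoromethoxy member's by -0.4 kcal/mol; with its sign, as the trifluoromethoxy member's barrier less the formyl member's, the gap reads -1.1 kcal/mol and then -2.6 kcal/mol: a move of 1.5 kcal/mol.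

Among 102 counted pairs that 78 reactions of the class form, by size, the median move is 0.6 kcal/mol for a barrier and 0.6 kcal/mol for a gap, and eight gaps of ten move by 1.2 kcal/mol or less; among the 60 pairs with a called gap at B3LYP-D3(BJ)/def2-SVP the order is the same at ωB97M-V/def2-TZVP for 58, the other way round for none and too close to call for 2; this pair is one of those counted.

With a further pair of the class in view, take the gap at B3LYP-D3(BJ)/def2-SVP as the estimate of the gap at ωB97M-V/def2-TZVP, usually to within 1.2 kcal/mol; a single barrier moves no further here than a gap: 0.6 kcal/mol in the median against 0.6 kcal/mol; the 1.2 kcal/mol comes from the spread of the gaps' moves and says nothing of the error of either level.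

This pair's own move of the gap, 1.5 kcal/mol, lies beyond the 1.2 kcal/mol that covers eight cases of ten; and the order stands: the lower barrier is the trifluoromethoxy member's at B3LYP-D3(BJ)/def2-SVP and at ωB97M-V/def2-TZVP.

How often such an estimate holds was counted on some computed cases of the class; for further cases it may hold less often.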